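What can be said about this barrier before anything is computed for this molecule? The starting point is the drawing. The two reactants are `O=[C:5](O)[NH2:1]` and `C[C:4](N)=[CH2:7]`, and the product is `C[C:4](N)([CH2:7][C:5](=O)O)[NH2:1]`. In the carbamic acid, the nitrogen N1 is bonded to the carboxyl carbon C5. In the second reactant, C4 bears a methyl group and an amino group and is joined to the methylene carbon C7 by a double bond. In the product, N1 sits on C4 and the carboxyl carbon sits on C7. Reading the change off the structures, C7-C5 forms, C4-N1 forms, and C5-N1 breaks, while C4-C7 drops to a single bond. The four reacting atoms N1, C5, C7 and C4 form a ring of four atoms at the transition state.

Is there a group of related reactions on which an estimate can lean?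

The members of the class share this much: C7-C5 and C4-N1 form, C5-N1 breaks, and C4-C7 changes its bond order, from two reactant molecules, in the RGD1 data set, computed anew at B3LYP-D3(BJ)/def2-SVP. Nothing else is shared by rule. The numbers of the class are counted over 47 of the reactions of this class from the RGD1 data set that we have computed anew, each with a path of our own that joins its two ends.

Before such a card is used, it is fair to ask how close it comes for its own entries. A word on conventions is needed at this point: energies are given in electronic energy at ωB97M-V/def2-TZVP//B3LYP-D3(BJ)/def2-SVP in the gas phase, unless something else is named, and a barrier is counted from the complex of the two partners. Tested in this way, the card shows a mean absolute error of 7.3 kcal/mol for the card's own estimate of the barrier in electronic energy (the median of the other members), each member left out in turn.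

How high does the group itself lie? The anchor is a median barrier of the class of 56.5 kcal/mol in electronic energy above the complex of the two partners. This number is a median over other reactions and describes the present molecule only indirectly.

What does the card then say about the present case? Here the class card's estimate of 56.7 kcal/mol for the barrier in electronic energy above the complex of the two partners at ωB97M-V/def2-TZVP//B3LYP-D3(BJ)/def2-SVP in the gas phase, made without this reaction, came out 10.5 kcal/mol too high. That figure is a statistical statement, made from neighbours, and stands apart from a calculation of this reaction.

The calculation on the reaction itself finds a 46.2 kcal/mol barrier in electronic energy above the complex of the two partners at ωB97M-V/def2-TZVP//B3LYP-D3(BJ)/def2-SVP in the gas phase. From one end of the path to the other, it yields a reaction energy of -1.2 kcal/mol in electronic energy between the minima at the two ends of the path at ωB97M-V/def2-TZVP//B3LYP-D3(BJ)/def2-SVP in the gas phase.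

The same procedure can be applied to the geometry of the saddle point. How long are the three bonds among the related reactions? The card gives a median C7-C5 length of 1.78 Å at the transition states of the class, a median C4-N1 length of 2.02 Å and a median C5-N1 length of 1.54 Å. The optimised saddle point of the present reaction has lengths of 1.60 Å for C7-C5 and 2.10 Å for C4-N1 and 1.58 Å for C5-N1 at the transition state. For the new carbon-carbon bond, the class card's estimate of 1.80 Å for C7-C5 at the transition state, made without this reaction, came out 0.20 Å too long. For the new bond to nitrogen, the class card's estimate of 2.02 Å for C4-N1 at the transition state, made without this reaction, came out 0.08 Å too short. For the bond that breaks, the class card's estimate of 1.54 Å for C5-N1 at the transition state, made without this reaction, came out 0.04 Å too short.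

How far along are the three bonds relative to one another? For this question, bond orders are Wiberg bond orders in the IAO basis, at B3LYP-D3(BJ)/def2-SVP. By that measure, at the transition state, C4-N1 is less advanced than C7-C5, and C7-C5 is further along than C5-N1 at the transition state. For the two bonds to nitrogen, at the transition state, C5-N1 and C4-N1 are about equally far along. As to its place on the path, this is a central transition state.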